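What does the step `Cl[C:6]1=[CH:2]C[CH:1]=[CH:4]1.C/[N:7]=[CH:3]/C1CC1>>C[N:7]1[C@@H:2]2C[C@@H:1]([CH:4]=[C:6]2Cl)[C@H:3]1C1CC1` cost in energy, how long are its two forming bonds at the transition state, and where on the path does that transition state stand?

The forecaster pictured a concerted closure of a six-membered ring onto the carbon-nitrogen double bond of the imine. It thought that an imine with no activating group on nitrogen would be a weak partner for this closure. It reasoned that the nitrogen lone pair and the methyl group would leave that double bond too electron-rich to match an electron-rich cyclic diene. The cyclopropyl group on C3 was thought to be mildly donating, and the forecaster judged that this would be no help. The forecaster argued that the chlorine on C6 would lower the diene's donor ability slightly but would also polarise C2 and ease the C2-N7 contact a little. The forecaster reasoned that the entropic cost of bringing two molecules together would add to the barrier. For the geometry, the forecaster reasoned that the diene terminus would attack the electrophilic imine carbon first. C1-C3 should then be the more advanced bond, and C2-N7 should lag behind at a longer distance. The forecaster judged that with both bonds partly formed the transition state would be central.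

The step drawn here, read from left to right, is a hetero-Diels-Alder reaction of a diene with a heterodienophile.

Partner A is `Cl[C:6]1=[CH:2]C[CH:1]=[CH:4]1`, which bears C1, C2, C4 and C6, and partner B is `C/[N:7]=[CH:3]/C1CC1`, which bears C3 and N7. The ring of partner A has five atoms: C1, C4, C6, C2 and the methylene carbon that joins C2 to C1. C6 carries the chlorine, and C1 and C2 are the two ends of the diene. Partner B has a methyl group on N7 and a cyclopropyl group on C3. Two bonds form, C1-C3 and C2-N7. C3-N7 drops to a single bond, C1-C4 and C6-C2 each drop to a single bond, and C4-C6 rises to a double bond. The product holds a new six-membered ring of C1, C3, N7, C2, C6 and C4, with the methylene carbon spanning C1 and C2 as a bridge.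

Now the energies: here the level is ωB97X-D/def2-TZVP//B3LYP-D3(BJ)/def2-SVP in the gas phase, energies are told in free energy (low modes after Grimme, 1 M) and a barrier is measured from the separated molecules, save where something else is named. The calculation assigns the step a reaction energy of 3.5 kcal/mol at ωB97X-D/def2-TZVP//B3LYP-D3(BJ)/def2-SVP in the gas phase, in free energy (low modes after Grimme, 1 M), between the separate, relaxed molecules of the two sides.

The road to the barrier starts with the work of bending the two molecules into the shape they have at the saddle point. The 24.4 kcal/mol of electronic energy to distort partner A, the 16.2 kcal/mol of electronic energy to distort partner B and the electronic interaction energy of -16.9 kcal/mol between them add up to the barrier of 23.7 kcal/mol in electronic energy above the separated molecules at B3LYP-D3(BJ)/def2-SVP in the gas phase. The electronic distortion energy of partner B at B3LYP-D3(BJ)/def2-SVP in the gas phase, 16.2 kcal/mol, is smaller than that of partner A, 24.4 kcal/mol. The barrier, counted from the separated molecules, rises by 1.9 kcal/mol on the way from the gas phase into the SMD (solvation model based on density) continuum model of acetonitrile, at B3LYP-D3(BJ)/def2-SVP, in electronic energy. The barrier, counted from the separated molecules, rises by 1.8 kcal/mol on the way from the gas phase into the SMD (solvation model based on density) continuum model of toluene, at B3LYP-D3(BJ)/def2-SVP, in electronic energy.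

Free energy is the last part of the answer on height. With the saddle point and the minima on both sides kept as optimised at B3LYP-D3(BJ)/def2-SVP, the barrier in free energy (low modes after Grimme, 1 M) above the separated molecules in the gas phase comes to 37.7 kcal/mol at B3LYP-D3(BJ)/def2-SVP, 37.7 kcal/mol at B3LYP-D3(BJ)/6-31G(d), 40.6 kcal/mol at M06-2X/6-311+G(d,p), 42.4 kcal/mol at ωB97M-V/def2-TZVP and 44.7 kcal/mol at ωB97X-D/def2-TZVP. The blind forecast of 30.0 kcal/mol for the barrier in free energy (low modes after Grimme, 1 M) above the separated molecules at ωB97X-D/def2-TZVP//B3LYP-D3(BJ)/def2-SVP in the gas phase came out 14.7 kcal/mol too low.

The geometry of the saddle point is the next part of the question. The optimised structure has C1-C3 measuring 2.15 Å at the transition state. The forecast of 2.15 Å for C1-C3 came out exactly right, which counts as a hit. The second new bond appears in that structure as C2-N7 measuring 2.03 Å. The forecast of 2.45 Å for C2-N7 came out 0.42 Å too long. The finished bonds supply the scale for both distances, with C1-C3 measuring 1.57 Å at the product end of the path and C2-N7 measuring 1.49 Å.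

Electrons are the next subject, and the frontier orbitals of the separate partners open it. The gap from the HOMO of partner B to the LUMO of partner A at B3LYP-D3(BJ)/def2-SVP, 5.8 eV, is smaller than the gap from the HOMO of partner A to the LUMO of partner B at B3LYP-D3(BJ)/def2-SVP, 6.3 eV. Charges are IAO charges and bond orders are Wiberg bond orders in the IAO basis, at B3LYP-D3(BJ)/def2-SVP. At the saddle point, partner A has given up 0.08 e of charge at the transition state, and partner B has taken up 0.08 e of charge at the transition state.

The last part of the question concerns the position of the saddle point on the path. Within the old framework the calculation shows C4-C6 with a bond order of 1.45 at the transition state, C1-C4 with a bond order of 1.35 and C6-C2 with a bond order of 1.33. The imine link appears as C3-N7 with a bond order of 1.40. The new contacts appear as C1-C3 with a bond order of 0.43 and C2-N7 with a bond order of 0.45. C1-C3 stands at 45% of its change in bond order, and C2-N7 stands at 46% of its change in bond order. On average the two forming bonds stand at 46% of their change in bond order. The pair has a synchronicity of 0.99 at the transition state. C2-N7 and C1-C3 are about equally far along at the transition state. The blind forecast that the transition state would be central holds: the transition state is central.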